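Look at what sits on the reacting atoms in the reaction as drawn: `COC[C@@H:5]1[CH:3]=[C:4](C)[O:6]1>>COC/[CH:5]=[CH:3]/[C:4](C)=[O:6]`. C4 bears a methyl group, C5 bears a methoxymethyl group and one hydrogen, and C3, between them, bears one hydrogen. As drawn, from left to right, this step is a four-electron ring opening of a 2H-oxete.

What is the reactant, atom by atom? You have a ring of four atoms: O6 is joined to C4 and to C5, C5 is joined to C3, and C4-C3 is the double bond of the ring. C4 carries the ring oxygen and the methyl group, and C5 is the one saturated carbon of the ring. C5 is also a stereocentre as drawn: its four different neighbours are O6, C3, the methylene of the side chain and a hydrogen. The methoxy group stands on that methylene, one carbon away from C5, so the oxygen of the side chain is no member of the ring.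

Which bonds change? O6-C5 breaks, and that is the one bond lost. No pair of unconnected atoms becomes bonded: the other three changes lie in bonds that are already there. O6-C4 rises to a double bond, C3-C5 rises to a double bond, and C4-C3 drops to a single bond. No hydrogen changes its carbon, and the methyl and methoxymethyl groups keep their places.

What do you have at the end? An open chain with two new double bonds: a ketone carbonyl at C4, and a carbon-carbon double bond between C3 and C5, drawn trans, with the carbonyl carbon on C3 opposite the methoxymethyl group on C5.

Barriers from the reactant at its lowest located minimum, in electronic energy, in the gas phase, on geometries optimised at B3LYP-D3(BJ)/def2-SVP. From B3LYP/def2-SVP to B3LYP-D3(BJ)/def2-SVP this step's barrier goes from 22.7 kcal/mol to 22.3 kcal/mol: by -0.4 kcal/mol. Among the 206 steps of its class computed alike the median move is -0.5 kcal/mol; between -0.9 kcal/mol and 0.0 kcal/mol lie eight of ten: this step lies inside that span. Between B3LYP/def2-SVP and B3LYP-D3(BJ)/def2-SVP the class's median move is small, -0.5 kcal/mol: on a next step of this class computed alike it is the allowance that counts: 0.5 kcal/mol around the barrier at B3LYP/def2-SVP with the median added, as in eight of ten or more of these steps. This step's own sum, 22.2 kcal/mol, misses its barrier at B3LYP-D3(BJ)/def2-SVP by 0.1 kcal/mol: within the allowance.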